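Two bonds have to be made and one broken in `C/[C:9](O[C:1](=O)[CH3:3])=[CH:7]/N>>C[C:9]1([CH:7](N)[CH3:3])O[C:1]1=O`: C3-C7 and C1-C9 form, and C3-C1 breaks. A class means here the same pattern of bonds that form, break or change their order, between the same elements; its members are steps of two public data sets, computed anew. The reactant is an enol ester of acetic acid, and its alkene also carries an amino group. The carbon-carbon double bond joins C9 to C7. C9 bears a methyl group and the ester oxygen; C7 bears one hydrogen and the amino group. The ester oxygen links C9 to C1, the carbonyl carbon of the acetyl group. C1 bears the carbonyl oxygen and the methyl carbon C3, which carries three hydrogens. As drawn, C1 and C9 are linked through the ester oxygen alone, and the path from C3 to C7 along the chain runs over four bonds. The methyl carbon C3 changes its partner from C1 to C7, and C1 becomes bonded to C9. C9-C7 drops to a single bond. At the saddle point, the reacting atoms C1, C3, C7 and C9 form a ring of four atoms. The amino group, the hydrogen on C7 and the methyl group on C9 stay on their carbons, and the ester oxygen stays bonded to both C1 and C9. New in the product is a three-membered lactone ring made of C1, C9 and that oxygen, with the carbonyl group on C1. C9 now bears the ring oxygen, C1, C7 and its methyl group, while C7 bears C9, the hydrogen, the amino group and the methyl group of C3. Gas phase, electronic energies, barriers from the minimum at the reactant end of the path; the geometries come from B3LYP-D3(BJ)/def2-SVP. This step's barrier reads 98.2 kcal/mol at B3LYP/def2-SVP and 96.8 kcal/mol at B3LYP-D3(BJ)/def2-SVP, a move by -1.4 kcal/mol. Among the 256 steps of its class computed alike the median move is -0.5 kcal/mol; between -1.8 kcal/mol and +0.2 kcal/mol lie eight of ten: this step lies inside that span. A small median move, -0.5 kcal/mol: what counts on a next step of this class computed alike is the allowance, 1.3 kcal/mol around the barrier at B3LYP/def2-SVP with the median added: it held in eight of ten or more of these steps. For this step too the sum came within the allowance: 97.7 kcal/mol, 0.9 kcal/mol from its barrier at B3LYP-D3(BJ)/def2-SVP; taken as it is, the barrier at B3LYP/def2-SVP misses that at B3LYP-D3(BJ)/def2-SVP by 1.4 kcal/mol; this step is one of the 256 steps counted.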